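`N#CC[C:9](CC#N)=[C:1]=O.CO[C:8]#[CH:6]>>CO[C:8]1=[CH:6][C:9](CC#N)(CC#N)[C:1]1=O`

`O=[C:1]=[C:9](F)F.CO[C:8]#[CH:6]>>CO[C:8]1=[CH:6][C:9](F)(F)[C:1]1=O`

The two reactions drawn here belong to one class: read from left to right, each is a [2+2] cycloaddition of a ketene with an alkyne to a cyclobutenone.

The two reactions differ at one position: C9 of the ketene carries two cyanomethyl groups in the cyanomethyl member and two fluorine atoms in the fluoro member. The rest of the two drawings is the same. In each ketene, C9 is double-bonded to C1, and C1 is double-bonded to the oxygen atom. The partner in each member is one and the same alkyne, with a methoxy group on C8 and a hydrogen atom on C6; C8-C6 is its triple bond. Two new bonds form: C9-C6 and C1-C8. No bond breaks outright. C9-C1 drops to a single bond, and C8-C6 is drawn as a double bond in the product. The changed groups stand directly on C9, an atom that gains a bond. Each cyanomethyl group joins C9 through its methylene carbon, with the cyano group beyond it. Each product is a cyclobutenone, a ring of four carbon atoms. In that ring, C1 carries the carbonyl oxygen, C8 keeps the methoxy group, C6 keeps its hydrogen atom, and C9 holds the two changed groups.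

The numbers compared are barriers at B3LYP-D3(BJ)/def2-SVP in the gas phase; either member's barrier starts from the separated molecules; the geometries come from B3LYP-D3(BJ)/def2-SVP for both kinds of energy, the harmonic frequencies from the same level; gaps of 1.0 kcal/mol or less are left uncalled; for the free energies every molecule counts as an ideal gas at 1 atm and 298.15 K; from two separated molecules a barrier in free energy also counts the free motion that is lost when the two move as one at the saddle point, which the electronic energy leaves out.

In electronic energy the calculation gives 15.1 kcal/mol for the cyanomethyl member and 2.8 kcal/mol for the fluoro member, a gap of 12.3 kcal/mol with the fluoro member as the lower.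

In free energy the barrier is 27.9 kcal/mol for the cyanomethyl member and 14.6 kcal/mol for the fluoro member: the two lie 13.3 kcal/mol apart, and the fluoro member has the lower barrier.

With the change of the kind of energy the cyanomethyl member's barrier moves by +12.8 kcal/mol and the fluoro member's by +11.8 kcal/mol; taken as the fluoro member's barrier less the cyanomethyl member's, the gap is -12.3 kcal/mol in electronic energy and -13.3 kcal/mol in free energy, a move of 1.0 kcal/mol.

For the 66 pairs counted in this class, which 59 reactions make up, the median size of a barrier's move is 11.6 kcal/mol, that of a gap's move 1.0 kcal/mol; 1.9 kcal/mol or less is the move of eight gaps in ten; the order that is called in electronic energy, in 57 pairs, stands in free energy in 51, is turned round in none and is too close to call in 6; this pair is one of those counted.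

As for a further pair of this class, take the gap in electronic energy as the estimate of the gap in free energy, usually to within 1.9 kcal/mol; the barriers themselves move at least twice as far: 11.6 kcal/mol in the median against 1.0 kcal/mol; how true the harmonic treatment is lies outside these numbers.

Here the gap moves by 1.0 kcal/mol, which is within the allowance of 1.9 kcal/mol; the order of the two holds, with the fluoro member the lower in electronic energy as in free energy.

How often such an estimate holds was counted on some computed cases of the class; for further cases it may hold less often.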